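On the left of the arrow stand two molecules. One of them, `[BH3-:8][NH3+:9]`, is an amine borane: boron B8 carries three hydrogens, among them H8, and nitrogen N9, joined directly to B8, carries three hydrogens, among them H9. As drawn, boron bears a formal negative charge and nitrogen a formal positive charge. The other molecule, `COC(OC)[C:4](C)=[O:3]`, holds a carbonyl group. Its carbon, C4, bears a methyl group and a dimethoxymethyl group, a carbon with two methoxy groups and one hydrogen. Its oxygen, O3, is bonded to C4 alone. The reaction as drawn is `[BH3-:8][NH3+:9].COC(OC)[C:4](C)=[O:3]>>[BH2:8][NH2:9].COC(OC)[C@H:4](C)[OH:3]`.

The step drawn here, read from left to right, is a transfer of two hydrogens from an amine borane to a carbonyl group.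

Now read the labels across the arrow. H8 leaves B8 and ends on C4, while H9 leaves N9 and ends on O3. Two bonds form, H8-C4 and H9-O3, and two break, B8-H8 and H9-N9. C4-O3 drops to a single bond, and O3 becomes part of a hydroxyl group. On the right, C4 carries four different groups: the methyl group, the dimethoxymethyl group, the former H8 and the hydroxyl group. The drawing gives this centre one configuration. B8 and N9 stay joined to each other and keep two hydrogens each.

Four bonds at two hydrogens leave several things open. How many stages does the path have? Where along it does the transition state lie, and how high is it? Do the new bonds change together or one after the other?

Two conventions come in at this point. Bond orders are Wiberg bond orders in the IAO basis. What follows is electronic energy at B3LYP-D3(BJ)/def2-SVP in the gas phase wherever nothing else is named, with each barrier counted from the complex of the two partners.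

The atoms to watch are the two travelling hydrogens, H9 with its neighbours N9 and O3, and H8 with its neighbours B8 and C4. Each hydrogen has one distance to the atom it leaves and one to the atom it reaches. At 25% of the stretch of the path in which the bonds change the electronic energy at B3LYP-D3(BJ)/def2-SVP in the gas phase is 7.3 kcal/mol above the complex of the two partners, with H9-O3 at 1.66 Å (bond order 0.11), H8-C4 at 1.90 Å (0.09), H9-N9 at 1.04 Å (0.79), B8-H8 at 1.23 Å (0.86).

Next comes the question of the stages. The path has a single stage. And the top of the path? The transition state lies at 52% of the stretch of the path in which the bonds change, and judged by how far the bond changes have come, the transition state is central. How do the two bonds at H8 stand against each other at that top? At the transition state, B8-H8 and H8-C4 are about equally far along.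

How high is the top? The complex has to cross a 12.1 kcal/mol barrier in electronic energy above the complex of the two partners at B3LYP-D3(BJ)/def2-SVP in the gas phase. Beside it stands a 15.9 kcal/mol barrier in electronic energy above the complex of the two partners at ωB97M-V/def2-TZVP//B3LYP-D3(BJ)/def2-SVP in the gas phase.

That leaves the two new bonds, one at each hydrogen. Do they change together or one after the other? Along the path H8-C4 and H9-O3 change together. For these two bonds, H8-C4 is half changed at 53% of the stretch of the path in which the bonds change, and H9-O3 is half changed at 56% of that stretch. For the two bonds that break, B8-H8 is half changed at 52% of that stretch, and H9-N9 is half changed at 56% of that stretch.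

Beyond the top, look once more at the same four distances, this time from the side of O3 and C4. At 98% of the stretch of the path in which the bonds change the electronic energy at B3LYP-D3(BJ)/def2-SVP in the gas phase is 7.8 kcal/mol below the complex of the two partners, with H9-O3 at 0.97 Å (bond order 0.80), H8-C4 at 1.11 Å (0.85), H9-N9 at 1.93 Å (0.07), B8-H8 at 1.84 Å (0.08).

The point at 98% of that stretch is not the path's end: its energy stands 9.0 kcal/mol above the minimum at the product end of the path. The step has a reaction energy in electronic energy between the minima at the two ends of the path at B3LYP-D3(BJ)/def2-SVP in the gas phase that comes to -16.8 kcal/mol.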